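I take the drawing: `n1(nc(c2cnc[n:1]c12)-c1ccc(o1)CO)Cc1ccccc1F.C(=C)[CH2:5][Br:6]>>c1(c(cccc1)Cn1c2[n+:1](cncc2c(-c2ccc(CO)o2)n1)[CH2:5]C=C)F.[Br-:6]`. The forecaster reasoned that two neutral partners would give a cation and an anion. It pictured the lone pair of N1 attacking C5 from the back and expelling bromide. It argued that only the attraction between the ring cation and the departing bromide would stabilise the growing charges. The forecaster thought the vinyl group would help the carbon under attack. It judged bromide a good leaving group. The forecaster judged N1 a poor nucleophile. It reasoned that the second ring nitrogen and the fused ring system would weaken that lone pair. It argued that the large substrate could spread the positive charge. It expected a product-like transition state. It expected C5-Br6 to be well stretched there and N1-C5 to be close to a finished bond. It guessed one figure for the barrier and one length for each of these two bonds.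

Now I read the drawing for myself. In the reactants, N1 is a ring nitrogen bonded to two ring carbons. C5 is the methylene carbon of the allyl bromide, bonded to Br6 and to the vinyl group. In the products, N1 bears C5 and a formal positive charge, and Br6 is bromide. So N1-C5 forms and C5-Br6 breaks. The drawing shows a displacement of halide from an alkyl halide by a pyridine-type ring nitrogen.

I commit to that reading and turn to the calculation. Geometries and energies stem from OrbMol v2, which is a neural network potential. One convention comes next: barriers start from the complex of both partners, in gas-phase electronic energy, where nothing else is named.

What is the barrier? The calculation finds a 36.8 kcal/mol barrier. The blind forecast of 25.0 kcal/mol for the barrier was 11.8 kcal/mol too low. The path was followed from a single starting conformer.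

Now the transition state. The charges and the Wiberg bond orders come from GFN2-xTB. I note N1-C5 with a bond order of 0.41 in the transition structure beside C5-Br6 with a bond order of 0.38. I add an angle N1-C5-Br6 of 161° in the transition structure.

Next, the lengths. For the bond that breaks, I have a C5-Br6 distance of 1.96 Å at the reactant end of the path and C5-Br6 measuring 2.62 Å in the transition structure. The forecast of 2.50 Å for C5-Br6 was 0.12 Å too short. For the bond that forms, I have N1-C5 at 1.49 Å at the path's product end and N1-C5 measuring 1.90 Å in the transition state. The guess of 2.05 Å for N1-C5 was 0.15 Å too long. The potential was fitted to ωB97M-V/def2-TZVPD.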